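Note to self, groups on the reacting atoms first, read off the left side, `Fc1cccc([C:6](=[O:7])[N-:3][N+:8]#[C:9]c2ccccc2)c1`: C6 carries a phenyl ring with a fluorine meta to the point of attachment, and C9 carries a plain phenyl ring. The right side is `Fc1cccc(-[c:6]2[o:7][c:9](-c3ccccc3)[n:8][n:3]2)c1`. As drawn, from left to right, this step is a ring closure of an N-acyl nitrile imine to a 1,3,4-oxadiazole.

Left side: one molecule, an open chain of five atoms running O7, C6, N3, N8, C9, with a phenyl-type ring on each of the two carbons. C6 is a carbonyl carbon and O7 is its oxygen, the end of the chain with a single neighbour. N3 bears a formal minus charge and N8 a formal plus charge, and the molecule as a whole is neutral. C9 has two neighbours, N8 and its phenyl ring, and it is triply bonded to N8.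

Right side: also one molecule, with the same atoms, and this time no formal charges anywhere. It has one new five-membered ring, made of one oxygen, two nitrogens and two carbons.

Now the bonds. C9-O7 is the one new bond: it joins the two ends of the chain, and O7 now sits between C6 and C9. No bond breaks, and no pair of atoms loses its connection. Drawing the ring with alternating single and double bonds, C6-O7 drops to a single bond and N3-C6 rises to a double bond. In that same drawing, C9-N8 goes from triple to double.

Both levels are run on one set of geometries, from B3LYP-D3(BJ)/def2-SVP; a reaction energy is the difference between the reactant and the product, each at its lowest located minimum; the comparison is of electronic energies in the gas phase. This step's reaction energy is -31.7 kcal/mol at B3LYP-D3(BJ)/def2-SVP and -30.8 kcal/mol at B3LYP-D3(BJ)/def2-TZVP, a shift of +0.9 kcal/mol. Over 134 counted steps of this class, shifts run from +0.1 kcal/mol to +1.4 kcal/mol in eight cases of ten, with a median of +0.9 kcal/mol; among those counted, this step lies inside that span. For a further step of this class, the class's rule gives its reaction energy at B3LYP-D3(BJ)/def2-TZVP as the one at B3LYP-D3(BJ)/def2-SVP plus 0.9 kcal/mol, usually to within 0.8 kcal/mol, as far as that span reaches from the median; the margin is on the shift between the two levels alone, not on how accurate either level is. Worked on this step, -31.7 kcal/mol plus 0.9 kcal/mol makes -30.8 kcal/mol: the value at B3LYP-D3(BJ)/def2-TZVP, to the tenth.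

How often such an estimate holds was counted on some computed cases of the class; for further cases it may hold less often.

B3LYP-D3(BJ)/def2-TZVP puts this step's reaction energy too high: on the same geometries ωB97M-V/def2-TZVP gives -40.2 kcal/mol.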